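`C/[CH:6]=[CH:2]/O.C[NH:3][CH:5]=O`

The bonds C5-C2 and N3-C6 have to form and N3-C5 has to break, while the double bond C2-C6 drops to a single bond. The whole change is `C/[CH:6]=[CH:2]/O.C[NH:3][CH:5]=O>>C[C@H:6]([C@@H:2](O)[CH:5]=O)[NH:3]C`. In `C/[CH:6]=[CH:2]/O`, C6 carries the methyl group and C2 the hydroxyl group. In `C[NH:3][CH:5]=O`, N3 carries a methyl group and is joined to the formyl carbon C5. The formyl carbon thus leaves N3 for C2, and N3 goes to C6. In the product `C[C@H:6]([C@@H:2](O)[CH:5]=O)[NH:3]C`, C2 and C6 stay bonded to each other; C2 bears the hydroxyl and formyl groups, and C6 bears the methyl and methylamino groups. At the saddle point, the reacting atoms C2, C6, N3 and C5 form a ring of four atoms. This saddle point and the minima on both sides were optimised at B3LYP-D3(BJ)/def2-SVP, and every other level named here is a single point on those geometries. How high does the saddle point stand above the separated molecules? What follows is electronic energy at B3LYP-D3(BJ)/def2-SVP in the gas phase wherever nothing else is named, with each barrier counted from the separated molecules. The optimised structures give a 48.3 kcal/mol barrier in electronic energy above the separated molecules at B3LYP-D3(BJ)/def2-SVP in the gas phase. Two further levels stand on these same structures: what does each give for the barrier, and what is its shift against the level of the optimisation? The level with the same basis set comes next, and on those geometries it gives a 55.2 kcal/mol barrier in electronic energy above the separated molecules at B3LYP/def2-SVP//B3LYP-D3(BJ)/def2-SVP in the gas phase. Set against B3LYP-D3(BJ)/def2-SVP, B3LYP/def2-SVP//B3LYP-D3(BJ)/def2-SVP raises the barrier, counted from the separated molecules, by 6.9 kcal/mol, both in electronic energy in the gas phase. The remaining level differs from the level of the optimisation in both functional and basis set. On the same geometries it comes to a 51.3 kcal/mol barrier in electronic energy above the separated molecules at ωB97M-V/def2-TZVP//B3LYP-D3(BJ)/def2-SVP in the gas phase. Set against B3LYP-D3(BJ)/def2-SVP, ωB97M-V/def2-TZVP//B3LYP-D3(BJ)/def2-SVP raises the barrier, counted from the separated molecules, by 3.1 kcal/mol, both in electronic energy in the gas phase.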